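Two reactions, one skeleton. Both start from a four-membered ring of one sulfur and three carbons. Both rings hold one double bond and one methyl group, and both open in the same way.

I write the benzyl member down: `C[C:9]1=[CH:6][S:1][C@@H:7]1Cc1ccccc1>>C/[C:9]([CH:6]=[S:1])=[CH:7]\Cc1ccccc1`. Now the isopropoxy member: `CC(C)O[C@@H:7]1[C:9](C)=[CH:6][S:1]1>>CC(C)O/[CH:7]=[C:9](\C)[CH:6]=[S:1]`. The labels mean the same in both.

I walk round the ring. S1 is bonded to C6 and C7. C6 carries one hydrogen and is double-bonded to C9. C9 carries the methyl group and is bonded to C7. C7 carries one hydrogen and the group that varies.

Now I read across the arrow. S1-C7 breaks. S1-C6 rises to a double bond. C9-C7 rises to a double bond. C6-C9 drops to a single bond. The ring is gone, and an open chain runs S1, C6, C9, C7.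

What differs? Only the group on C7. In the benzyl member, C7 is bonded to a methylene carbon that carries a phenyl ring. In the isopropoxy member, C7 is bonded to an oxygen that carries an isopropyl group. C7 loses a bond in this step. The change therefore sits directly on a reacting atom.

I have three questions. What does the swap do to the barrier? How long is S1-C7 at each transition state? Where does each step end?

I settle the convention now: what follows is electronic energy at ωB97M-V/def2-TZVP on geometries from B3LYP-D3(BJ)/def2-SVP in the gas phase, with each barrier counted from the reactant at its lowest located minimum, wherever nothing else is named.

The barrier comes next. Going from the isopropoxy member to the benzyl member raises the barrier in electronic energy above the reactant at its lowest located minimum at ωB97M-V/def2-TZVP//B3LYP-D3(BJ)/def2-SVP in the gas phase by 13.3 kcal/mol, from 14.4 kcal/mol to 27.7 kcal/mol.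

Now I look at each transition state. S1-C7 is the one bond that breaks, and it ends on the carbon with the group, so I take it up straight away. How far has it stretched in each member? S1-C7 at the transition state of the isopropoxy member, 2.47 Å, and that bond at the transition state of the benzyl member, 2.49 Å, are about the same.

Where on the path does each saddle point stand? I need one definition for that: by bond order is meant the Wiberg bond order in the IAO basis, at B3LYP-D3(BJ)/def2-SVP. In the calculation, the transition state is central in both members.

Now the far end of the path. Each product is an open chain with a carbon-sulfur double bond and a carbon-carbon double bond. How do the two compare? The reaction energy in electronic energy between the reactant and the product, each at its lowest located minimum at ωB97M-V/def2-TZVP//B3LYP-D3(BJ)/def2-SVP in the gas phase for the isopropoxy member, -9.6 kcal/mol, is lower than that for the benzyl member, -2.1 kcal/mol.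

I close on the barriers at the geometry's own level: the barrier in electronic energy above the reactant at its lowest located minimum at B3LYP-D3(BJ)/def2-SVP in the gas phase for the isopropoxy member, 8.8 kcal/mol, is lower than that for the benzyl member, 21.5 kcal/mol.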